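`CC(C)/[CH:2]=[S+:6]/[O-:1].CS/[CH:3]=[CH:4]/C`

I start with the ring. At the saddle point five reacting atoms form it: C2, S6 and O1 from the sulfine, C3 and C4 from the alkene. I write the step down as drawn: `CC(C)/[CH:2]=[S+:6]/[O-:1].CS/[CH:3]=[CH:4]/C>>CS[C@H:3]1[C@H:2](C(C)C)[S:6][O:1][C@@H:4]1C`.

As drawn, from left to right, this step is a 1,3-dipolar cycloaddition of a sulfine (a thiocarbonyl oxide) to an alkene. This sulfine has two forms, and this step starts from the one with the larger group on carbon across from the oxygen; its barrier and reaction energy count from that form alone.

Now I read the structures. C2 carries the isopropyl group and a double bond to S6. S6 carries O1. On the alkene, C3 holds the methylthio group and C4 holds the methyl group. I pair the ends. C2 meets C3, and C2-C3 forms. O1 meets C4, and O1-C4 forms. That makes two new bonds. C2-S6 drops to a single bond. C3-C4 drops to a single bond. On the right side, S6 stands in the new ring between C2 and O1. The methylthio group is still on C3. That settles the bonds.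

Next, the structures behind the energies. The saddle point and the minima on both sides were optimised at B3LYP-D3(BJ)/def2-SVP. Every other level is a single point on those geometries. I have three questions. How high is the barrier at the geometry's own level? What does each other level give for it? How far does each of those barriers stand from the geometry's own?

I fix my convention now. What follows is electronic energy at B3LYP-D3(BJ)/def2-SVP in the gas phase, with each barrier counted from the separated molecules, wherever nothing else is named. My starting barrier is a 7.9 kcal/mol barrier in electronic energy above the separated molecules at B3LYP-D3(BJ)/def2-SVP in the gas phase.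

I take the other functionals one at a time. The calculation gives a 12.0 kcal/mol barrier in electronic energy above the separated molecules at M06-2X/6-31G(d)//B3LYP-D3(BJ)/def2-SVP in the gas phase. Then I turn to the next name and its small basis set. This single point yields a 13.8 kcal/mol barrier in electronic energy above the separated molecules at ωB97X-D/def2-SVP//B3LYP-D3(BJ)/def2-SVP in the gas phase. The last single point shares its functional with the one before and differs in basis set. There I find a 23.5 kcal/mol barrier in electronic energy above the separated molecules at ωB97X-D/def2-TZVP//B3LYP-D3(BJ)/def2-SVP in the gas phase.

Now the two ends of the reaction. What separates them? I begin with a reaction energy of -44.6 kcal/mol in electronic energy between the separate, relaxed molecules of the two sides at B3LYP-D3(BJ)/def2-SVP in the gas phase. I keep the same order of levels. Next comes a reaction energy of -52.0 kcal/mol in electronic energy between the separate, relaxed molecules of the two sides at M06-2X/6-31G(d)//B3LYP-D3(BJ)/def2-SVP in the gas phase. After that I note a reaction energy of -49.3 kcal/mol in electronic energy between the separate, relaxed molecules of the two sides at ωB97X-D/def2-SVP//B3LYP-D3(BJ)/def2-SVP in the gas phase. The last entry is a reaction energy of -31.5 kcal/mol in electronic energy between the separate, relaxed molecules of the two sides at ωB97X-D/def2-TZVP//B3LYP-D3(BJ)/def2-SVP in the gas phase.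

That leaves my third question, and I take it barrier by barrier. I begin with the single point on the other functional. Going from B3LYP-D3(BJ)/def2-SVP to M06-2X/6-31G(d)//B3LYP-D3(BJ)/def2-SVP, in electronic energy in the gas phase, raises the barrier, counted from the separated molecules, by 4.1 kcal/mol. I go on to the next name, still on the small basis set. Going from B3LYP-D3(BJ)/def2-SVP to ωB97X-D/def2-SVP//B3LYP-D3(BJ)/def2-SVP, in electronic energy in the gas phase, raises the barrier, counted from the separated molecules, by 5.9 kcal/mol. One level remains. Going from B3LYP-D3(BJ)/def2-SVP to ωB97X-D/def2-TZVP//B3LYP-D3(BJ)/def2-SVP, in electronic energy in the gas phase, raises the barrier, counted from the separated molecules, by 15.6 kcal/mol.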